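How high is the barrier of the step `CC1(C)[C@@H]2[C@@H](C)[C@H]([N:6](CCC[CH2:2][Br:8])Cc3ccc(s3)Cl)C[C@H]1C2>>c1(Cl)ccc(C[N+:6]2(CCC[CH2:2]2)[C@H]2[C@@H]([C@@H]3C[C@@H](C3(C)C)C2)C)s1.[Br-:8]`, and how long are N6-C2 and C2-Br8 at its transition state?

The forecaster pictured the lone pair on N6 attacking C2 from the back side and displacing bromide. The step is a ring closure in which an amine displaces bromide from its own chain. In the reactant, N6 carries a chlorothienylmethyl group, a bicyclic ring substituent and a four-carbon chain whose terminal carbon C2 bears Br8. The product holds a five-membered ammonium ring beside a separate bromide ion.

The forecaster argued that two neutral groups would become a cation and an anion within one molecule. It reasoned that nothing in the gas phase would stabilise that separation except the attraction between the departing bromide and the developing ammonium centre. The forecaster concluded that this charge separation should raise the barrier. The forecaster thought that the five-membered closure should lower it, and that the electron-rich, polarisable amine with its large bicyclic substituent should lower it too. Against this, the chlorothienylmethyl group should withdraw mildly. The tether should prevent a linear arrangement of nitrogen, carbon and bromine at some further cost in energy.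

The forecaster reasoned that C2-Br8 should be well stretched at the saddle point because the bromide would have to be well separated before the energy turned over. The forecaster expected N6-C2 to be fairly tight there, though the ring constraint should favour a somewhat longer bond than in an open-chain analogue.

Now the calculation. Behind energies and structures stands OrbMol v2, which is a neural network potential. Throughout, barriers start from the path's first minimum, in gas-phase electronic energy. The ring closure has a 29.0 kcal/mol barrier. The blind guess of 24.0 kcal/mol for the barrier came out 5.0 kcal/mol too low. The same step carries a 14.2 kcal/mol reaction energy, from the first minimum to the last, the products staying together as an ion pair. The path began from a single initial conformer.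

GFN2-xTB supplied the bond orders, of Wiberg's kind. Consider the new bond. The product has N6-C2 at 1.52 Å at the path's end. The optimised transition state shows a bond order of 0.32 for N6-C2 in the transition structure, with N6-C2 measuring 2.03 Å at the transition state. The forecast of 2.08 Å for N6-C2 lay 0.05 Å too long.

The carbon-bromine bond comes next. The reactant has C2-Br8 at 1.95 Å at the reactant end. The saddle point shows a bond order of 0.57 for C2-Br8 in the transition structure, with C2-Br8 measuring 2.48 Å at the saddle point. The forecast of 2.52 Å for C2-Br8 came out 0.04 Å too long. The potential was fitted to ωB97M-V with def2-TZVPD. The uphill reaction energy belongs to the gas phase. A polar solvent stabilises the ammonium and bromide ions, and there such a ring closure runs downhill.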